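Which bonds have to be made and broken in `CC(=O)OC[C:7](=[O:9])[CH2:6][Si:1](C)(C)C>>CC(=O)OC[C:7]([O:9][Si:1](C)(C)C)=[CH2:6]`? The step drawn here, read from left to right, is a 1,3-shift of a silyl group from carbon to oxygen. Read the labels and you have the list: Si1-O9 forms, Si1-C6 breaks, C6-C7 rises to a double bond, and C7-O9 drops to a single bond. So one bond forms, one bond breaks and two bonds change their order, all along the chain of four atoms Si1, C6, C7 and O9.

What is the starting molecule? It is a ketone: C7 is the carbonyl carbon and O9 is its oxygen, joined to it by a double bond, and O9 bears nothing else. C7 has two further neighbours. One is C6, a methylene carbon with two hydrogens, and the fourth bond of C6 goes to Si1. The other is an unlabelled methylene carbon, and its oxygen carries an acetyl group: an acetate ester. And what sits on silicon? Si1 bears three methyl groups beside C6: a trimethylsilyl group. Si1 and O9 share no bond in the ketone: C6 and C7 stand between them. None of the ester atoms has a label, and no bond of the ester group changes. The three methyl groups likewise remain on Si1 from left to right.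

What is new in the product? O9 now bears Si1 as well as C7, and C6, with its two hydrogens, is a terminal methylene double-bonded to C7: you are looking at a silyl enol ether, with the acetate arm still on C7.

Both barriers count from the reactant at its lowest located minimum, at B3LYP-D3(BJ)/def2-SVP in the gas phase, with geometries and harmonic frequencies of that level; in this class one molecule passes through the saddle point. Vibrations keep half a quantum each even at absolute zero: the zero-point energy; its change on the way to the saddle point goes into the barrier. 38.0 kcal/mol in electronic energy, 36.8 kcal/mol with zero-point energy: a correction of -1.2 kcal/mol. 135 reactions of the class are counted: their median correction is -1.0 kcal/mol, and four of five run from -1.2 kcal/mol to -0.8 kcal/mol. Among these reactions a correction of -1.0 kcal/mol brought the electronic barrier to the one with zero-point energy, within a margin of 0.2 kcal/mol, in at least four cases in five. Here: 38.0 kcal/mol less 1.0 kcal/mol leaves 37.0 kcal/mol, against 36.8 kcal/mol computed: 0.2 kcal/mol apart, inside the margin.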